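`C[C:5]#[N+:6][CH2-:2].COC[C:4]#[CH:9]>>COC[C:4]1=[CH:9][CH2:2][N:6]=[C:5]1C`

`[CH:5]#[N+:6][CH2-:2].COC[C:4]#[CH:9]>>COC[C:4]1=[CH:9][CH2:2][N:6]=[CH:5]1`

Each of the two reactions drawn here, read from left to right, is a 1,3-dipolar cycloaddition of a nitrile ylide to an alkyne.

The single change between the two structures stands on C5: the methyl member carries a methyl group there, the hydrogen member a hydrogen atom. C5 gains a bond in both reactions, and the group sits directly on that reacting atom. Each nitrile ylide contains the chain C5, N6, C2, drawn with a triple bond from C5 to N6, a positive charge on N6 and a negative charge on the methylene end C2. The alkyne is the same in both: a terminal triple bond, C4-C9, with a methoxymethyl group on C4. C5-C4 and C2-C9 form, and no bond breaks as drawn. C4-C9 drops to a double bond, and the triple bond of the ylide becomes a carbon-nitrogen double bond. Each product is a neutral five-membered ring of four carbons and one nitrogen. In it the methoxymethyl group on C4 stands next to C5, and C2 is a methylene carbon between N6 and C9.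

No structure is optimised anew for either level: the geometries are those of B3LYP-D3(BJ)/def2-SVP; gaps of 1.0 kcal/mol or less are left uncalled; every barrier below is an electronic energy in the gas phase; the two barriers have the same kind of zero: the separated molecules. The barriers at B3LYP-D3(BJ)/def2-SVP are 3.4 kcal/mol for the methyl member and 4.7 kcal/mol for the hydrogen member; between the two lies a gap of 1.3 kcal/mol, the methyl member being the lower. At ωB97M-V/def2-TZVP, the methyl member has a barrier of 5.9 kcal/mol and the hydrogen member one of 6.9 kcal/mol: the two lie 1.0 kcal/mol apart, too close to call. Between B3LYP-D3(BJ)/def2-SVP and ωB97M-V/def2-TZVP the two barriers move by +2.5 kcal/mol (the methyl member) and +2.2 kcal/mol (the hydrogen member); the hydrogen member's barrier less the methyl member's makes a gap of +1.3 kcal/mol before the change and of +1.0 kcal/mol after, a move of 0.3 kcal/mol. For the 242 pairs counted in this class, which 245 reactions make up, a single barrier moves by a median of 2.7 kcal/mol, the gap of a pair by a median of 0.4 kcal/mol, signs left aside; eight of ten gaps stay within 0.7 kcal/mol; of the 167 pairs whose gap is called at B3LYP-D3(BJ)/def2-SVP, the order at ωB97M-V/def2-TZVP is the same in 131, the reverse in none and too close to call in 36; the class's count takes in this pair too. If a further pair of this class is in question, the gap at ωB97M-V/def2-TZVP is usually found within 0.7 kcal/mol of the gap at B3LYP-D3(BJ)/def2-SVP; against a gap's 0.4 kcal/mol, a barrier's own median move is 2.7 kcal/mol: twice as much or more; how true either level is lies outside these numbers. For this pair the gap's move is 0.3 kcal/mol: within the 0.7 kcal/mol that covers eight cases of ten; the pair's order, called at B3LYP-D3(BJ)/def2-SVP, comes too close to call at ωB97M-V/def2-TZVP.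

How often such an estimate holds was counted on some computed cases of the class; for further cases it may hold less often.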